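Let us begin with what the forecaster could see, and what not. It had the two drawn structures, the list of bonds that change, and the kind of calculation. It had no length, no bond order and no energy. You have the same view for the moment, so look at the reaction: `[H]/[N:4]=[C:9](\C)[C:7](=O)[NH:3]C>>C[C:9]1([NH:3]C)[NH:4][C:7]1=O`.

What do the drawings tell you? In the reactant `[H]/[N:4]=[C:9](\C)[C:7](=O)[NH:3]C`, N3 is the nitrogen of the amide group, bonded to the carbonyl carbon C7, and C7 is bonded to C9, the carbon of the imine group. N4 is the imine nitrogen. In the product `C[C:9]1([NH:3]C)[NH:4][C:7]1=O`, the methylamino nitrogen N3 sits on C9, and C9, N4 and C7 make up a ring of three atoms that holds the carbonyl carbon. So C9-N3 forms, N4-C7 forms, and N3-C7 breaks. The double bond C9-N4 drops to a single bond.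

How did the forecast run from there? The forecaster reasoned that the conjugation of N3 with the carbonyl group would be destroyed, and that the conjugation of the imine with the carbonyl group would go with it. It reasoned that the imine double bond would be traded for a weaker ring bond in a small ring. The forecaster thought that two nitrogens on C9 and the methyl group there should give back only some of that cost. The barrier should therefore be very large, in the forecaster's view like that of cutting an amide bond without help. The forecaster concluded that a product so costly to make should have a late transition state. For N3 the forecaster pictured a bridge between C7 and C9, and it expected the new C9-N3 contact to be the shorter of the two arms.

Bond orders (Wiberg, IAO basis) and IAO charges are ours, at B3LYP-D3(BJ)/def2-SVP on the geometries of the RGD1 data set. The saddle point and the energies are that set's own: electronic energies at B3LYP-D3/TZVP in the gas phase, each side as the set optimised it. The set assigned the saddle point to this reaction with a trained classifier, and it reports no path followed from it at a DFT level.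

Now to the saddle point, where the reacting atoms form a ring of four atoms. Where does N3 stand between its two carbons? The optimised structure has a C9-N3 distance of 1.63 Å at the transition state. On that arm of the bridge, the forecast of 1.72 Å for C9-N3 came out 0.09 Å too long, which counts as a hit. The other arm shows an N3-C7 distance of 1.96 Å. The forecast of 1.92 Å for N3-C7 came out 0.04 Å too short, which counts as a hit.

And the bond that closes the ring? There you find an N4-C7 distance of 2.13 Å, with an N4-C7 bond order of 0.26. Set beside the bridge, the bond order of N4-C7 at the transition state, 0.26, is smaller than that of C9-N3, 0.70.

How far has each bond come in bond order? For the two bonds of N3: C9-N3 stands at 69% of its change in bond order at the transition state, and N3-C7 stands at 73% of its change in bond order. For the ring closure, N4-C7 stands at 20% of its change in bond order. Over all of them, the three forming and breaking bonds have made 54% of their change in bond order on average. As to the look of the transition state, the blind forecast that the transition state would be late does not hold: the saddle point is central.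

How do the two sides stand in energy? The calculation finds a 38.2 kcal/mol reaction energy. For the way back there is a reverse barrier above the product that comes to 50.0 kcal/mol. How high is the forward climb? It comes out as a barrier above the reactant that comes to 88.2 kcal/mol. Against this number, the blind forecast of 62.0 kcal/mol for the barrier came out 26.2 kcal/mol too low.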